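`O=[N+]([O-])c1ccc(S[C:9]([O:3][CH2:1][CH:7]=[CH2:5])=[S:4])cc1>>O=[N+]([O-])c1ccc(S[C:9](=[O:3])[S:4][CH2:5][CH:7]=[CH2:1])cc1`

`Brc1ccc(S[C:9]([O:3][CH2:1][CH:7]=[CH2:5])=[S:4])cc1>>Brc1ccc(S[C:9](=[O:3])[S:4][CH2:5][CH:7]=[CH2:1])cc1`

Each of the two reactions drawn here, read from left to right, is a [3,3] rearrangement of an O-allylic thiono compound to the S-allylic thiolo compound, drawn as one step.

In the 4-nitrophenyl member and the 4-bromophenyl member alike, the working part of the molecule is the same. C9 is the central carbon: it has a double bond to S4, a single bond to O3, and a single bond to a second sulfur that carries the aryl ring. O3 carries the allyl chain, which runs from the methylene carbon C1 through C7 to the terminal methylene carbon C5, with the double bond between C7 and C5. The chain swaps ends: S4-C5 forms and O3-C1 breaks in the same step. C9-O3 rises to a double bond, S4-C9 drops to a single bond, C1-C7 rises to a double bond and C7-C5 drops to a single bond. S4, C9, O3, C1, C7 and C5 make up a ring of six atoms at the transition state, a chair.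

The one change sits on the aryl ring: the 4-nitrophenyl member has a nitro group para to the sulfur, and the 4-bromophenyl member has a bromine atom on that same ring carbon. That carbon is further off from the reacting atoms: the aryl sulfur, bonded to C9, stands between them and the ring. In each product, C9 is a carbonyl carbon double-bonded to O3, S4 carries the allyl chain through C5, the chain's double bond lies between C1 and C7, and the aryl sulfur stays on C9.

No structure is optimised anew in the solvent model: the geometries are the gas-phase ones; the two barriers have the same kind of zero: the reactant at its lowest located minimum; the kind of energy and the level stay the same throughout: electronic energy, at B3LYP-D3(BJ)/def2-SVP; no lower barrier is named where the two lie within 1.0 kcal/mol.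

The 4-nitrophenyl member comes to a barrier of 23.0 kcal/mol in the gas phase, the 4-bromophenyl member to one of 26.4 kcal/mol, a gap of 3.4 kcal/mol with the 4-nitrophenyl member as the lower.

In a conductor-like polarizable continuum model of acetonitrile the calculation gives 21.0 kcal/mol for the 4-nitrophenyl member and 24.0 kcal/mol for the 4-bromophenyl member, a gap of 3.0 kcal/mol with the 4-nitrophenyl member as the lower.

With the change of medium the 4-nitrophenyl member's barrier moves by -2.0 kcal/mol and the 4-bromophenyl member's by -2.4 kcal/mol; taken as the 4-bromophenyl member's barrier less the 4-nitrophenyl member's, the gap is +3.4 kcal/mol in the gas phase and +3.0 kcal/mol in the conductor-like model of acetonitrile, a move of 0.4 kcal/mol.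

For the 155 pairs counted in this class, which 135 reactions make up, a single barrier moves by a median of 1.6 kcal/mol, the gap of a pair by a median of 0.5 kcal/mol, signs left aside; eight of ten gaps stay within 1.3 kcal/mol; the order that is called in the gas phase, in 83 pairs, stands in the conductor-like model of acetonitrile in 57, is turned round in none and is too close to call in 26; this pair is among those counted.

With a further pair of the class in view, the estimate of the gap in the conductor-like model of acetonitrile is the gap in the gas phase, to within 1.3 kcal/mol in eight cases of ten; the barriers themselves move at least twice as far: 1.6 kcal/mol in the median against 0.5 kcal/mol; the 1.3 kcal/mol comes from the spread of the gaps' moves and says nothing of the error of the continuum model.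

Here the gap moves by 0.4 kcal/mol, which is within the allowance of 1.3 kcal/mol; the order of the two holds, with the 4-nitrophenyl member the lower in the gas phase as in the conductor-like model of acetonitrile.

How often such an estimate holds was counted on some computed cases of the class; for further cases it may hold less often.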